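Read the groups off the drawing: `Cl[C:1]1=[CH:8]C[CH:7]=[CH:6]1.C/[N:3]=[CH:4]/c1cccc(C#N)c1>>C[N:3]1[C@@H:7]2C[C@@H:8]([C:1](Cl)=[CH:6]2)[C@@H:4]1c1cccc(C#N)c1`. The five-membered ring carries chlorine on C1, and C1 is bonded to C8 and C6. C8 and C7, the ring carbons that react, are linked through a methylene carbon, and C6 stands next to C7. In the other molecule N3 bears a methyl group, and C4 bears a benzene ring with a cyano group.

Which bonds change as drawn? C8-C4 and C7-N3 are new bonds. C1-C6 rises to a double bond. C8-C1 drops to a single bond, C6-C7 drops to a single bond, and C4-N3 drops to a single bond. As drawn, from left to right, this step is a hetero-Diels-Alder reaction of a diene with a heterodienophile. At the transition state the reacting atoms form a ring of six atoms, and the transition state is exo.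

How high is that saddle point, and which of its several numbers does "the barrier" mean? What follows is electronic energy at ωB97M-V/def2-TZVP on geometries from B3LYP-D3(BJ)/def2-SVP in the gas phase, with each barrier counted from the separated molecules, wherever nothing else is named. On this convention the step has a 21.7 kcal/mol barrier at ωB97M-V/def2-TZVP//B3LYP-D3(BJ)/def2-SVP in the gas phase, in electronic energy, above the separated molecules.

What becomes of that number as the kind of energy changes? The first correction brings a 23.7 kcal/mol barrier at ωB97M-V/def2-TZVP//B3LYP-D3(BJ)/def2-SVP in the gas phase, in electronic energy with zero-point energy, above the separated molecules. The next kind brings a 22.9 kcal/mol barrier at ωB97M-V/def2-TZVP//B3LYP-D3(BJ)/def2-SVP in the gas phase, in enthalpy, above the separated molecules.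

The free energy of activation is the free energy of the saddle point minus that of the starting species, at a stated temperature and standard state. The first figure of this kind is a 37.6 kcal/mol barrier at ωB97M-V/def2-TZVP//B3LYP-D3(BJ)/def2-SVP in the gas phase, in free energy (harmonic, 1 atm), above the separated molecules. Reworking the low modes yields a 38.4 kcal/mol barrier at ωB97M-V/def2-TZVP//B3LYP-D3(BJ)/def2-SVP in the gas phase, in free energy (low modes after Grimme, 1 atm), above the separated molecules. Changing the standard state turns these two into a 35.7 kcal/mol barrier at ωB97M-V/def2-TZVP//B3LYP-D3(BJ)/def2-SVP in the gas phase, in free energy (harmonic, 1 M), above the separated molecules and a 36.5 kcal/mol barrier at ωB97M-V/def2-TZVP//B3LYP-D3(BJ)/def2-SVP in the gas phase, in free energy (low modes after Grimme, 1 M), above the separated molecules.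

From where is the count made? The two partners also form a complex, and that minimum at the reactant end of the path is a second starting point. The calculation assigns the step a 28.4 kcal/mol barrier at ωB97M-V/def2-TZVP//B3LYP-D3(BJ)/def2-SVP in the gas phase, in electronic energy, above the complex of the two partners. The same saddle point also carries a 31.5 kcal/mol barrier at ωB97M-V/def2-TZVP//B3LYP-D3(BJ)/def2-SVP in the gas phase, in free energy (low modes after Grimme, 1 atm), above the complex of the two partners.

How far apart do the two zeros lie? Counted from the complex of the two partners the barrier in electronic energy at B3LYP-D3(BJ)/def2-SVP in the gas phase is 9.4 kcal/mol higher than counted from the separated molecules. One caution: in a basis of this size each partner borrows the other's basis functions once the two are close, which lowers the complex and the transition state by a few kcal/mol against the separated molecules (basis-set superposition).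

Where does the step lead? The step has a -6.7 kcal/mol reaction energy at B3LYP-D3(BJ)/def2-SVP in the gas phase, in electronic energy, between the minima at the two ends of the path. The step also has a -11.4 kcal/mol reaction energy at ωB97M-V/def2-TZVP//B3LYP-D3(BJ)/def2-SVP in the gas phase, in electronic energy, between the minima at the two ends of the path.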